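`c1(ccc2c(c1)nccc2NC[CH2:4][N:2]([C:7]([c:6]1ccnc[cH:1]1)=[O:5])[CH2:8]C(=O)[NH:3]C(C)(C)C)Cl`

The rings first: a pyridine at one end and a chlorinated quinoline, a benzene ring fused to a pyridine ring, at the other. Pyridine carbon C6 is bonded to carbonyl carbon C7, and C7 to N2. From N2, an ethylene arm starting at C4 runs to an amine nitrogen on the quinoline. The other branch on N2 is C8, a methylene leading to a second amide, whose nitrogen holds H3 and a tert-butyl group. Here it is: `c1(ccc2c(c1)nccc2NC[CH2:4][N:2]([C:7]([c:6]1ccnc[cH:1]1)=[O:5])[CH2:8]C(=O)[NH:3]C(C)(C)C)Cl`. The moving part is C7-N2, the bond from the pyridine's carbonyl to the central nitrogen. No bond forms or breaks: this is a rotation about the bond from carbon to nitrogen of a tertiary amide. Keep the labels handy, every point below uses them. The source of both energies and geometries is a neural network potential, OrbMol v2.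

The forecaster, who had the kind of step, the drawing and a short note on the start and no number, began from the partial double character of C7-N2: turning it had to break the overlap of the lone pair on N2 with the carbonyl. It took a simple dialkyl amide in the gas phase as the reference and then lowered the estimate, because the ring on C7 and the substituents on N2 crowded the starting geometry and the ring was already turned out of the amide plane. The electron-poor pyridine pulled the other way, it reasoned, since it made C7 hungrier for the electrons of the nitrogen and held the bond a little more firmly. It also saw H3 reaching back to O5 with C8 beside O5, a contact that stabilised the start and was probably weakened at the top of the barrier, which added a little. For the end it placed C4 beside O5 and imagined the amine hydrogen on the quinoline arm making a comparable contact, but that donor was weaker and the arm carried some strain, so it set the final form a little above the start. At the top of the barrier it pictured N2 going pyramidal and losing overlap, with the axis stretching almost to a single bond.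

Counting starts at the starting form, with gas-phase electronic energy, save where noted. The computation yields a 14.9 kcal/mol barrier in electronic energy, and it lists a free energy barrier of 14.8 kcal/mol at 298 K and one atmosphere (low modes treated after Grimme). The path was traced from a single starting conformer. The forecast of 16.0 kcal/mol for the barrier in electronic energy came out 1.1 kcal/mol too high. That leaves a return barrier of 12.7 kcal/mol in electronic energy. Counted from the start, the final form is 2.2 kcal/mol higher in electronic energy, and in free energy at 298 K, the end minus the start is 1.8 kcal/mol. On end minus start in electronic energy the forecaster gave 1.0 kcal/mol, which is 1.2 kcal/mol too low. OrbMol v2 was fitted to ωB97M-V in def2-TZVPD.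

Now the geometry along the path. In the starting form C8 stands on the side of O5, and in the final form C4 does. The dihedral angle O5-C7-N2-C8 goes from about 5° in the starting form to 70° at the top of the barrier and to about 180° in the final form. The torsion angle O5-C7-N2-C4 reads -65° at the top of the barrier, against about -150° in the starting form and about -5° in the final form. At the top of the barrier C8 and C4 straddle the carbonyl plane and lean toward O5. C7-N2 is 1.37 Å in the starting form, 1.43 Å at the top of the barrier and 1.37 Å in the final form. For the axis at the saddle point the forecast was 1.45 Å, 0.02 Å too long. The angle sum at N2 reads about 345° at the top of the barrier, against 354° in the starting form and 360° in the final form. Back to the contact from the forecast: H3···O5 reads 2.0 Å at the top of the barrier, against 2.2 Å in the starting form and 3.8 Å in the final form. Judged by distance, the guess that this contact would weaken at the top of the barrier did not hold. The pyridine end deserves a look too. The group joined through C7-C6 turns as well: the twist about C7-C6 (zero when flat) moves from about 40° through about 0° at the top of the barrier to about 55°. C7-C6 runs from 1.50 Å through 1.49 Å at the top of the barrier to 1.50 Å. Only one of the two paths over the top was followed.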